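Before any calculation, a forecaster had only the drawing of the step to go on: `CC[C:4]#[N+:3][CH2-:7].COC(=O)C[C:9]#[C:5]C>>CC[C:4]1=[N:3][CH2:7][C:5](C)=[C:9]1CC(=O)OC`. It could see the atoms, the formal charges and the bonds that were to change, but no energy, no length and no charge distribution. As drawn, from left to right, this step is a 1,3-dipolar cycloaddition of a nitrile ylide to an alkyne. Partner A is `[CH2-:7][N+:3]#[C:4]CC`, which bears N3, C4 and C7, and partner B is `C[C:5]#[C:9]CC(=O)OC`, which bears C5 and C9.

What does the drawing settle? In partner A, C4 carries the ethyl group and is bound to N3, which bears the formal positive charge. C7 is the methylene end with the formal negative charge. In partner B, C5 carries a methyl group and C9 carries the methylene of the ester side chain. The ester group stands one methylene away from the triple bond. Two bonds form, C4-C9 and C7-C5. The product holds a five-membered ring.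

What does the drawing leave open? Three things have to be known: how long each forming bond is at the transition state, where that transition state lies on the path, and how high the barrier stands. The forecaster reasoned that the negatively charged end C7 would lead the attack on C5. It reasoned that C4 would close the ring on C9 later. The forecaster concluded that C7-C5 should be the shorter forming bond at the transition state and C4-C9 the longer. It expected the step to release a great deal of energy, so the transition state should be early. The forecaster judged the dipole to be very reactive, and it thought the barrier above the complex should stay low even with a weakly activated alkyne.

Is there one saddle point to talk about at all? The path runs in one stage, and the saddle point has a single imaginary frequency of 336i cm-1. C4-C9 makes up 30% of the stretching of the two forming bonds in the imaginary mode, and C7-C5 makes up 70% of the stretching of the two forming bonds in the imaginary mode.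

How long are the forming bonds at that point? The optimised structure has a C4-C9 distance of 2.46 Å at the transition state. The forecast of 2.60 Å for C4-C9 proved 0.14 Å too long, which counts as a hit. For the other forming bond, the same structure has a C7-C5 distance of 2.49 Å. The forecast of 2.25 Å for C7-C5 proved 0.24 Å too short. For scale, the path ends with a C4-C9 distance of 1.49 Å at the product end of the path and a C7-C5 distance of 1.51 Å.

A distance alone leaves the bonding unstated. For the bonding itself, by bond order is meant the Wiberg bond order in the IAO basis, by charge the IAO charge, at B3LYP-D3(BJ)/def2-SVP. The saddle point has a bond order of 0.20 for C4-C9 at the transition state and a bond order of 0.20 for C7-C5. Within the partners the structure has a bond order of 2.57 for C9-C5 and a bond order of 1.45 for C7-N3. What share of the whole change do the forming bonds show? C4-C9 stands at 19% of its change in bond order, and C7-C5 stands at 20% of its change in bond order. The two forming bonds have made 20% of their change in bond order on average, with a synchronicity of 0.96 at the transition state. At the transition state, C7-C5 and C4-C9 are about equally far along. The blind forecast that the transition state would be early holds: this is an early transition state.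

Does charge pass between the partners by then? Partner A has given up 0.11 e of charge at the transition state, and partner B has taken up 0.11 e of charge at the transition state. Which pair of frontier orbitals stands closer in the separate partners? The gap from the HOMO of partner B to the LUMO of partner A at B3LYP-D3(BJ)/def2-SVP, 6.8 eV, is larger than the gap from the HOMO of partner A to the LUMO of partner B at B3LYP-D3(BJ)/def2-SVP, 5.4 eV.

That leaves the energies, and they need a stated convention. Unless the sentence names something else, read every energy as free energy (harmonic, 1 M) at ωB97M-V/def2-TZVP on geometries from B3LYP-D3(BJ)/def2-SVP in the gas phase and every barrier as measured from the complex of the two partners. What does it cost to bring each partner into its shape at the saddle point? The electronic distortion energy of partner A at B3LYP-D3(BJ)/def2-SVP in the gas phase, 10.1 kcal/mol, and that of partner B, 9.8 kcal/mol, are about the same. What do the partners get back from each other in those shapes? The calculation has an electronic interaction energy of -14.7 kcal/mol between the two distorted partners at the transition state at B3LYP-D3(BJ)/def2-SVP in the gas phase. And over the whole step, the two ends of the path are separated by a reaction energy of -82.8 kcal/mol at ωB97M-V/def2-TZVP//B3LYP-D3(BJ)/def2-SVP in the gas phase, in free energy (harmonic, 1 M), between the minima at the two ends of the path.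

How high, then, is the barrier itself, and does the answer hang on the choice of functional? The barrier in free energy (harmonic, 1 M) above the complex of the two partners in the gas phase, always with the saddle point and the minima on both sides as optimised at B3LYP-D3(BJ)/def2-SVP, comes to 16.5 kcal/mol at B3LYP-D3(BJ)/def2-SVP, 16.9 kcal/mol at M06-2X/6-311+G(d,p), 16.6 kcal/mol at M06-2X/6-31G(d), 14.9 kcal/mol at PBE0-D3(BJ)/def2-TZVP and 17.0 kcal/mol at ωB97M-V/def2-TZVP. The blind forecast of 14.0 kcal/mol for the barrier in free energy (harmonic, 1 M) above the complex of the two partners at ωB97M-V/def2-TZVP//B3LYP-D3(BJ)/def2-SVP in the gas phase proved 3.0 kcal/mol too low.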